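We put the step on the board: `C[CH:9]=[N+:4]=[N-:1].C[C:5](C)=[CH:6]C1CCC1>>C[C@@H:9]1[N:4]=[N:1][C@H:6](C2CCC2)[C:5]1(C)C`. The forecaster thought at once that N1 and C9 would be the two ends of a dipole, reaching across the C5-C6 double bond.

As drawn, from left to right, this step is a 1,3-dipolar cycloaddition of a diazo compound to an alkene.

Partner A is `C[CH:9]=[N+:4]=[N-:1]`, which bears N1, N4 and C9, and partner B is `C[C:5](C)=[CH:6]C1CCC1`, which bears C5 and C6. In partner A, C9 carries a methyl group and a double bond to N4, which bears the formal positive charge, and N1 at the end bears the formal negative charge. In partner B, C5 carries two methyl groups, C6 carries the cyclobutyl ring, and the two carbons share the double bond. Two bonds form, C9-C5 and N1-C6. C9-N4 drops to a single bond, and so does C5-C6. The product is a five-membered ring of C9, N4, N1, C6 and C5.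

Now the reasoning from the drawing alone. The forecaster judged the alkene to be unactivated and electron-rich, and it judged the diazo compound to be a nucleophilic dipole. The forecaster concluded that the two partners would be poorly matched. The forecaster reasoned that bringing two molecules together would cost translational and rotational entropy, and that this cost would come on top of the electronic barrier. The forecaster argued that the two methyl groups on C5 and the methyl group on C9 would keep C9-C5 long at the transition state. The forecaster reasoned that the slim nitrogen end and the single substituent on C6 would let N1-C6 stand shorter than C9-C5. The forecaster concluded that the transition state would be central, with bond formation intermediate on average.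

Let us go to the calculation. In the calculation, the path runs in one stage. How far apart are the reacting atoms at the saddle point? We take the two new contacts one at a time. The optimised structure has C9-C5 measuring 2.29 Å at the transition state. The forecast of 2.45 Å for C9-C5 turned out 0.16 Å too long. At the nitrogen end of the ring, the same structure has N1-C6 measuring 2.26 Å. The forecast of 2.20 Å for N1-C6 turned out 0.06 Å too short, which counts as a hit. For scale, the closed ring has C9-C5 measuring 1.56 Å at the product end of the path and N1-C6 measuring 1.49 Å.

How far have the bonds come? Lengths are one ruler, and for the second ruler, the charges are IAO charges and the bond orders are of Wiberg's kind, in the IAO basis, at B3LYP-D3(BJ)/def2-SVP. At the saddle point the two new bonds show a bond order of 0.33 for C9-C5 at the transition state and a bond order of 0.30 for N1-C6. The bonds that the partners bring along carry a bond order of 1.27 for C9-N4, a bond order of 1.52 for C5-C6 and a bond order of 2.26 for N4-N1. On the scale of progress, C9-C5 stands at 35% of its change in bond order, and N1-C6 stands at 31% of its change in bond order. At the transition state, C9-C5 and N1-C6 are about equally far along, with a synchronicity of 0.94 at the transition state. The two forming bonds have made 33% of their change in bond order on average at the transition state. The blind forecast that the transition state would be central does not hold: this is an early transition state.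

Next we ask where the charge has gone. Partner A has given up 0.05 e of charge at the transition state, and partner B has taken up 0.05 e of charge at the transition state.

Energies come last on the board. Energies are given in free energy (low modes after Grimme, 1 M) at ωB97X-D/def2-TZVP//B3LYP-D3(BJ)/def2-SVP in the gas phase and a barrier is counted from the separated molecules, unless something else is named. We want to know what the saddle point costs each partner. The electronic distortion energy of partner B at B3LYP-D3(BJ)/def2-SVP in the gas phase, 10.4 kcal/mol, is smaller than that of partner A, 19.6 kcal/mol. The 19.6 kcal/mol of electronic energy to distort partner A, the 10.4 kcal/mol of electronic energy to distort partner B and the electronic interaction energy of -16.0 kcal/mol between them add up to the barrier of 14.0 kcal/mol in electronic energy above the separated molecules at B3LYP-D3(BJ)/def2-SVP in the gas phase.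

We write the other end of the path beside that: the calculation has a reaction energy that comes to -19.5 kcal/mol between the separate, relaxed molecules of the two sides, in free energy (low modes after Grimme, 1 M) at ωB97X-D/def2-TZVP//B3LYP-D3(BJ)/def2-SVP in the gas phase. A continuum around the molecules is the next question. Going from the gas phase to the SMD (solvation model based on density) continuum model of acetonitrile at B3LYP-D3(BJ)/def2-SVP, in electronic energy, moves the barrier, counted from the separated molecules, by 0.6 kcal/mol: the two values count as about the same. Going from the gas phase to the SMD (solvation model based on density) continuum model of toluene at B3LYP-D3(BJ)/def2-SVP, in electronic energy, moves the barrier, counted from the separated molecules, by 0.8 kcal/mol: the two values count as about the same.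

Finally we turn to free energy and run through the functionals one by one. With the saddle point and the minima on both sides kept as optimised at B3LYP-D3(BJ)/def2-SVP, the barrier in free energy (low modes after Grimme, 1 M) above the separated molecules in the gas phase comes to 27.5 kcal/mol at B3LYP-D3(BJ)/def2-SVP, 29.2 kcal/mol at M06-2X/6-31G(d), 27.5 kcal/mol at PBE0-D3(BJ)/def2-SVP, 31.3 kcal/mol at ωB97M-V/def2-TZVP and 33.4 kcal/mol at ωB97X-D/def2-TZVP. The blind forecast of 32.0 kcal/mol for the barrier in free energy (low modes after Grimme, 1 M) above the separated molecules at ωB97X-D/def2-TZVP//B3LYP-D3(BJ)/def2-SVP in the gas phase turned out 1.4 kcal/mol too low, which counts as a hit.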